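`C/[N:3]=[C:1](\C#N)[CH:6]=[C:8](C)[CH3:7]>>C[NH:3]/[C:1](C#N)=[CH:6]\[C:8](C)=[CH2:7]`

`CCC/[C:1]([CH:6]=[C:8](C)[CH3:7])=[N:3]\C>>CCC/[C:1](=[CH:6]/[C:8](C)=[CH2:7])[NH:3]C`

The pair shown is made of two reactions of a single class: each time, from left to right as drawn, a [1,5] sigmatropic shift of hydrogen from a methyl group, cis to the imine carbon and facing the lone pair of nitrogen, to the nitrogen of a 1-azadiene, giving a dienamine.

The one change between the two structures is the group on C1: a cyano group in the cyano member, a propyl group in the propyl member. On the left-hand side of each reaction stands an imine with a methyl group on N3. N3 is double-bonded to C1, C1 carries C6, and C6 is double-bonded to C8, which bears two methyl groups; C7 is the carbon of one of them, and H7 is one of its hydrogens. On the right-hand side stands a dienamine, with C7 as a methylene end. That side has the new bond H7-N3, and H7-C7 is lost. C1-N3 drops to a single bond and C6-C1 rises to a double bond; C8-C6 drops to a single bond and C7-C8 rises to a double bond. In both members the changed group stands directly on C1, an atom whose bonds change: on the left-hand side that atom is the imine carbon, on the right-hand side a carbon of the C6-C1 double bond. C1 is next to N3, which carries the former H7 on the right-hand side. C7 stands at the other end of the chain, past C6 and C8.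

The structures of reactants and products were optimised once, at B3LYP-D3(BJ)/def2-SVP, and their harmonic frequencies come from that level too; a reaction energy is, for both members, the difference between the reactant and the product, each at its lowest located minimum, left-hand side subtracted from right-hand side; the reaction energies compared come from the single level B3LYP-D3(BJ)/def2-SVP, for the gas phase; reaction energies are ranked with their signs, the more negative being the lower, and not ranked at 1.0 kcal/mol or less apart; in the free energies the temperature is 298.15 K and each molecule is an ideal gas at 1 atm.

In electronic energy the cyano member shows a reaction energy of 1.8 kcal/mol, the propyl member one of 1.9 kcal/mol; with a difference of 0.1 kcal/mol no lower member is named.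

In free energy, 3.2 kcal/mol is computed as the reaction energy of the cyano member, 4.7 kcal/mol as that of the propyl member, so that the cyano member lies 1.5 kcal/mol lower.

Subtracting the cyano member's reaction energy from the propyl member's gives the energy of a formal exchange: the propyl member's reaction forwards, the cyano member's backwards.

The step from electronic energy to free energy changes the reaction energy of the cyano member by +1.4 kcal/mol and that of the propyl member by +2.8 kcal/mol; the difference was +0.1 kcal/mol and becomes +1.5 kcal/mol: a change of 1.4 kcal/mol.

For 146 counted pairs from 120 reactions of the class, the median sizes are 1.1 kcal/mol for the shift of a reaction energy and 0.5 kcal/mol for the change of a difference; in eight pairs out of ten the change stays at 0.9 kcal/mol or less; for the 95 pairs that can be ranked in electronic energy, the ranking in free energy is the same in 80, reversed in none and too close to call in 15; this pair was itself counted for the class.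

For a pair of the class that was not counted, estimate the difference in free energy by the one in electronic energy; eight times out of ten the two lie within 0.9 kcal/mol; of the 95 ranked pairs the ranking survives in 80; one reaction energy alone shifts by 1.1 kcal/mol in the median, at least double the 0.5 kcal/mol of a difference; whether the harmonic treatment is right in itself, these counts do not say.

For this pair the rule is off by 1.4 kcal/mol, a miss outside the 0.9 kcal/mol that covers eight pairs in ten; in electronic energy no lower member can be named, while in free energy the cyano member lies lower.

How often such an estimate holds was counted on some computed cases of the class; for further cases it may hold less often.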